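Let us put the step on the board: `N[C:9](O)=[O:5].C=[C:6](C)[C:2](C)=O>>C=[C:6](C)[C@@:9](N)(O)[O:5][C:2](C)=O`. The forecaster thought of a four-center exchange on seeing this. It pictured the acetyl group leaving the alkene carbon C6 for the carbonyl oxygen O5, while C9 would take its place on C6.

We should name the players. Partner A is `C=[C:6](C)[C:2](C)=O`, which bears C2 and C6, and partner B is `N[C:9](=[O:5])O`, which bears O5 and C9. Reading the drawing, C6 carries a methyl group and a methylene end, C2 carries a methyl group and a carbonyl oxygen, and C9 carries an amino group and a hydroxyl group and is doubly bonded to O5. C6-C9 forms, C2-O5 forms, C2-C6 breaks, and C9-O5 drops to a single bond.

The forecaster pictured a ring of four atoms at the transition state. It reasoned that so small a ring would be electronically poorly matched. It thought that the orbitals of the breaking carbon-carbon bond could not overlap well with the carbonyl pi system of C9 and O5 at the same time. The forecaster argued that the conjugation between the ketone carbonyl at C2 and the alkene at C6 would be lost on the way. It assumed that the bond from C2 to C6 would be strong and that only the incipient bond from O5 to C2 would pay for stretching it. The forecaster concluded that all of this would drive the barrier up. It judged that the tetrahedral C9 of the product would be of no special stability, and it inferred that the step should be endothermic. It reasoned that an endothermic step with this cyclic geometry should have its transition state shifted toward the product. The forecaster concluded that the transition state would be late. It expected C2-C6 to be stretched there and the new C6-C9 bond to be advanced.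

Now we go to the calculation. The optimised saddle point has a single imaginary frequency of 735i cm-1. What moves in that mode? C6-C9 makes up 43% of the stretching of the three forming and breaking bonds in the imaginary mode, C2-C6 makes up 36% of the stretching of the three forming and breaking bonds in the imaginary mode and C2-O5 makes up 21% of the stretching of the three forming and breaking bonds in the imaginary mode.

Take C2-C6, the bond that breaks. The computed path has C2-C6 measuring 1.51 Å at the reactant end of the path and C2-C6 measuring 1.89 Å at the transition state. The forecast of 2.05 Å for C2-C6 was 0.16 Å too long.

Now C6-C9, the bond that forms. Here the optimised structures give C6-C9 measuring 1.53 Å at the product end of the path and C6-C9 measuring 1.99 Å at the transition state. The forecast of 2.05 Å for C6-C9 was 0.06 Å too long, which counts as a hit.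

C2-O5 forms in the same step. For this bond we note C2-O5 measuring 1.63 Å and C2-O5 measuring 1.34 Å at the product end of the path.

How far has each bond come at the saddle point? Here the bond orders are of Wiberg's kind, in the IAO basis and the charges are IAO charges, at B3LYP-D3(BJ)/def2-SVP. We write down a bond order of 0.40 for C6-C9 at the transition state, a bond order of 0.58 for C2-O5 and a bond order of 0.49 for C2-C6. The fourth bond on our list is the carbon-oxygen double bond C9-O5, which drops to a single bond in the product. The calculation assigns it a bond order of 1.14 for C9-O5 at the transition state. C6-C9 stands at 42% of its change in bond order, and C2-O5 stands at 52% of its change in bond order. C2-C6 stands at 51% of its change in bond order, and at the transition state, C2-O5 and C2-C6 are about equally far along. On average the three forming and breaking bonds stand at 48% of their change in bond order at the transition state. The blind forecast that the transition state would be late does not hold: the saddle point is central. Along the path the bonds change in one stage.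

Does charge pass between the two molecules? The calculation has a net charge of 0.00 e on partner A at the transition state and a net charge of 0.00 e on partner B at the transition state. We can also look atom by atom around the ring, each atom beside its reactant value. We write C6 with a charge of -0.01 e at the reactant end of the path next to C6 with a charge of -0.11 e at the transition state. Beside that pair goes C2 with a charge of 0.40 e at the reactant end of the path with C2 with a charge of 0.46 e at the transition state. On the other molecule we note O5 with a charge of -0.52 e at the reactant end of the path and O5 with a charge of -0.46 e at the transition state, and the board also takes C9 with a charge of 0.59 e at the reactant end of the path and C9 with a charge of 0.59 e at the transition state. Which pairing of frontier orbitals lies closer? The gap from the HOMO of partner A to the LUMO of partner B at B3LYP-D3(BJ)/def2-SVP, 7.3 eV, is larger than the gap from the HOMO of partner B to the LUMO of partner A at B3LYP-D3(BJ)/def2-SVP, 5.9 eV.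

Now the height of the step. For the whole of what comes next, energies are given in electronic energy at ωB97M-V/def2-TZVP//B3LYP-D3(BJ)/def2-SVP in the gas phase, unless something else is named, and a barrier is counted from the complex of the two partners. Bending each molecule into its saddle-point shape has a price. The electronic distortion energy of partner B at B3LYP-D3(BJ)/def2-SVP in the gas phase, 39.2 kcal/mol, is smaller than that of partner A, 46.7 kcal/mol. The attraction between the bent molecules enters as well. The 46.7 kcal/mol of electronic energy to distort partner A, the 39.2 kcal/mol of electronic energy to distort partner B and the electronic interaction energy of -10.6 kcal/mol between them add up to the barrier of 75.3 kcal/mol in electronic energy above the separated molecules at B3LYP-D3(BJ)/def2-SVP in the gas phase. At the level we settled on for energies, the calculation arrives at a 79.1 kcal/mol barrier in electronic energy above the complex of the two partners at ωB97M-V/def2-TZVP//B3LYP-D3(BJ)/def2-SVP in the gas phase. The blind forecast of 58.0 kcal/mol for the barrier in electronic energy above the complex of the two partners at ωB97M-V/def2-TZVP//B3LYP-D3(BJ)/def2-SVP in the gas phase was 21.1 kcal/mol too low.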